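The reaction as drawn is `C/[C:1]([N:3]=[N+:9]=[N-:7])=[N:8]\c1ccccc1Cl>>C[c:1]1[n:3][n:9][n:7][n:8]1-c1ccccc1Cl`. As drawn, from left to right, this step is an azide-tetrazole ring closure. In the starting molecule, C1 carries a methyl group, the azide chain through N3, and a double bond to N8. N8 carries a phenyl ring with a chlorine on the ring carbon next to the point of attachment. The azide chain runs N3, N9, N7, with a formal positive charge on N9 and a formal negative charge on the terminal N7. The product is a tetrazole, a five-membered ring of one carbon and four nitrogens, drawn with no formal charges. The one new bond is N8-N7, which joins the nitrogen of the carbon-nitrogen double bond to the terminal nitrogen of the azide chain. C1-N3 gains double-bond character. N8-C1 drops to a single bond. N8 has two neighbours in the starting molecule and three in the product: C1, the ring carbon of the aryl group, and N7. Nothing was optimised in a solvent model: the gas-phase geometries are kept, and the energy in such a model is computed on them as they are; barriers are heights above the reactant at its lowest located minimum; all barriers rest on electronic energies from B3LYP-D3(BJ)/def2-SVP. This step's barrier stands at 14.5 kcal/mol in the gas phase and at 14.3 kcal/mol in a conductor-like polarizable continuum model of toluene; the shift with the change of medium is -0.2 kcal/mol. Looking at all 414 counted steps of this class, eight of ten shifts lie from -0.9 kcal/mol to -0.2 kcal/mol, around a median of -0.6 kcal/mol; this step, itself counted, lies at the upper edge of that span. With a further step of the class in view, take 0.6 kcal/mol off its barrier in the gas phase to estimate the one in the conductor-like model of toluene; that estimate has a margin of 0.4 kcal/mol, the farthest that the span runs from its median; such a margin leaves the continuum model's own error aside; at 0.4 kcal/mol the margin is over half of the median's 0.6 kcal/mol: the rule says which way the barrier shifts rather than how far. For the step at hand, 14.5 kcal/mol less 0.6 kcal/mol gives 13.9 kcal/mol; in the conductor-like model of toluene the calculation finds 14.3 kcal/mol, so that 0.4 kcal/mol lies between the two, inside the margin; had nothing been taken off, only 0.2 kcal/mol would lie between the two: this step is served better without the rule.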